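What the forecaster could see was the drawn reaction, the bonds that change, the level, the medium and the question put; what it could not see was any number of the calculation. The reaction as drawn is `C[C:1](=[CH2:2])[CH2:8][S@:4](C)=[N:5]C(=O)c1ccccc1F>>C[C:1]([CH2:2][N:5](C(=O)c1ccccc1F)[S:4]C)=[CH2:8]`. The step drawn here, read from left to right, is a [2,3] rearrangement of an allyl sulfilimine to an N-allyl sulfenamide. On the left, S4 bears a methyl group, the allyl carbon C8 and a doubly bonded N5, and N5 carries a benzoyl group with a fluorine on the ring position next to the carbonyl. C8 is joined to C1, which bears a methyl group and a double bond to the terminal carbon C2. On the right, N5 is bonded to C2, to S4 and to the carbonyl carbon, and C8 has become a methylene end. In the same step C2-N5 forms, C8-S4 breaks, C1-C8 rises to a double bond, and C2-C1 and S4-N5 each drop to a single bond.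

The forecaster pictured the sulfur-nitrogen link as polarised, with negative charge on nitrogen and positive charge on sulfur. It reasoned that the nitrogen lone pair would attack C2 as C8-S4 stretched. The forecaster thought that the benzoyl group would pull that lone pair into the carbonyl. This should make N5 a weaker nucleophile and should slow the bond-forming part of the step. The methyl group on C1 was thought to help by stabilising positive character at C1 as C8 detached, a mistaken premise, since such charge would fall on the ends of the allyl unit, C2 and C8, and not on its middle carbon. The forecaster argued that a weak sulfur-carbon bond and a charge-separated link would be traded for a strong carbon-nitrogen bond and a neutral sulfenamide. It concluded that the step should be clearly downhill. A step with that driving force was thought to have an early transition state. The forming C2-N5 should then remain long there, and the breaking C8-S4 should be only partly stretched. The forecaster inferred one figure for the barrier from these opposing influences, and it inferred one distance for each of the two bonds.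

The energies come next, and here the level is ωB97M-V/def2-TZVP//B3LYP-D3(BJ)/def2-SVP in the gas phase, energies are told in free energy (harmonic, 1 M) and a barrier is measured from the reactant at its lowest located minimum, save where something else is named. The overall step carries a -19.2 kcal/mol reaction energy at ωB97M-V/def2-TZVP//B3LYP-D3(BJ)/def2-SVP in the gas phase, in free energy (harmonic, 1 M), between the reactant and the product, each at its lowest located minimum. The height of the saddle point is the next question. With the saddle point and the minima on both sides kept as optimised at B3LYP-D3(BJ)/def2-SVP, the barrier in free energy (harmonic, 1 M) above the reactant at its lowest located minimum in the gas phase comes to 12.9 kcal/mol at B3LYP-D3(BJ)/def2-SVP, 16.7 kcal/mol at B3LYP-D3(BJ)/def2-TZVP, 22.9 kcal/mol at M06-2X/def2-TZVP, 21.0 kcal/mol at ωB97X-D/6-311+G(d,p) and 24.2 kcal/mol at ωB97M-V/def2-TZVP. The blind forecast of 20.0 kcal/mol for the barrier in free energy (harmonic, 1 M) above the reactant at its lowest located minimum at ωB97M-V/def2-TZVP//B3LYP-D3(BJ)/def2-SVP in the gas phase was 4.2 kcal/mol too low.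

The geometry of the saddle point comes next. The path opens with C8-S4 at 1.87 Å at the reactant end of the path. The transition state has C8-S4 at 2.53 Å at the transition state, and the forecast of 2.35 Å for C8-S4 was 0.18 Å too short. For the bond to nitrogen, the transition state has C2-N5 at 2.29 Å; the forecast of 2.20 Å for C2-N5 was 0.09 Å too short, which counts as a hit. The path closes with C2-N5 at 1.47 Å at the product end of the path.

Electron distribution and bond orders give a second view of the same structure. By bond order is meant the Wiberg bond order in the IAO basis, by charge the IAO charge, at B3LYP-D3(BJ)/def2-SVP. On sulfur the calculation has a charge of 0.86 e on S4 at the reactant end of the path and a charge of 0.53 e on S4 at the transition state. On nitrogen the pair is a charge of -0.68 e on N5 at the reactant end of the path and a charge of -0.55 e on N5 at the transition state. Along the path the bonds change in one stage. What the transition state holds of each bond is the last question. The transition state has C2-N5 with a bond order of 0.28 at the transition state and C8-S4 with a bond order of 0.32. The allyl framework has C1-C8 with a bond order of 1.44 and C2-C1 with a bond order of 1.47. C2-N5 stands at 28% of its change in bond order, and C8-S4 stands at 63% of its change in bond order. At the transition state, C8-S4 is further along than C2-N5. The two forming and breaking bonds have made 45% of their change in bond order on average at the transition state; the blind forecast that the transition state would be early does not hold: the saddle point is central.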